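`[CH:8]#[N+:2][O-:1].C=CCOC(=O)[CH:4]=[CH2:6]`

Two bonds have to be made here, C8-C6 and O1-C4, and no bond of the drawn structures is cut outright. The partners are `[CH:8]#[N+:2][O-:1]`, a chain of three heavy atoms with a formal positive charge on N2 and a formal negative charge on O1, and `C=CCOC(=O)[CH:4]=[CH2:6]`, an ester that carries two alkene groups. The reacting alkene is C6-C4, the one attached to the carbonyl carbon. The alkene of the allyl group stays as it is drawn.

The product is `C=CCOC(=O)[C@@H:4]1[O:1][N:2]=[CH:8][CH2:6]1`. C8 is joined to the methylene carbon C6, and O1 is joined to C4, the carbon that bears the ester group. With O1, N2 and C8 already linked in a chain, these two new bonds close a ring of five atoms. Inside that ring C8-N2 drops to a double bond, and C6-C4 drops to a single bond.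

Three things are open. Where do the four ring-closing atoms stand at the reactant end of the path, and at what energy? How high is the climb, and where on the path is its top? Do the two new bonds change in one motion or one after the other?

To speak of energies at all, a convention is needed: energies are given in electronic energy at B3LYP-D3(BJ)/def2-SVP in the gas phase, unless something else is named, and a barrier is counted from the complex of the two partners. For the bonds there is a convention too: the charges are IAO charges and the bond orders are of Wiberg's kind, in the IAO basis.

Look at the two gaps that must close, from C8 to C6 and from O1 to C4, near the reactant end. In the calculation, at 3% of the stretch of the path in which the bonds change the electronic energy at B3LYP-D3(BJ)/def2-SVP in the gas phase is 6.6 kcal/mol above the complex of the two partners, with C8-C6 at 2.57 Å (bond order 0.07), O1-C4 at 2.66 Å (0.04).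

How high does the energy go from there? The top of the computed path is a 12.2 kcal/mol barrier in electronic energy above the complex of the two partners at B3LYP-D3(BJ)/def2-SVP in the gas phase. A second energy on the same geometry yields a 15.6 kcal/mol barrier in electronic energy above the complex of the two partners at ωB97M-V/def2-TZVP//B3LYP-D3(BJ)/def2-SVP in the gas phase.

Where along the bond changes does this top lie? By the computed path, the transition state lies at 30% of the stretch of the path in which the bonds change, and judged by how far the bond changes have come, the transition state is early. The reacting atoms there form a ring of five atoms, and the ester carbonyl group is s-cis to the reacting C6-C4 double bond.

What is the sequence of the two closures? Each bond has a midpoint of its own change to look at. For the carbon-carbon closure, C8-C6 reaches half of its change at 40% of the stretch of the path in which the bonds change. For the carbon-oxygen closure, O1-C4 reaches half of its change at 59% of that stretch. As for the sequence, along the path C8-C6 changes before O1-C4. Is there a resting place between the two closures? As computed, the path has a single stage.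

What remains is the product end, where the same two distances are worth reading again along with the energy. There, at 98% of the stretch of the path in which the bonds change the electronic energy at B3LYP-D3(BJ)/def2-SVP in the gas phase is 29.0 kcal/mol below the complex of the two partners, with C8-C6 at 1.52 Å (bond order 0.99), O1-C4 at 1.63 Å (0.82).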